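Which bonds does the step `COC(OC)/[N:4]=[CH:2]/[O:8][C:1](C)=O>>COC(OC)[N:4]([CH:2]=[O:8])[C:1](C)=O` make and break, and what stands at its reacting atoms?

N4-C1 has to be made and O8-C1 has to be broken. The step drawn here, read from left to right, is a Mumm rearrangement.

On the left stands `COC(/[N:4]=[CH:2]/[O:8][C:1](C)=O)OC`, an open-chain, uncharged molecule whose backbone runs from N4 through C2 to O8 and on to C1. N4 is joined to C2 by a double bond and also carries a carbon bearing one hydrogen and two methoxy groups. C2 carries one hydrogen and is singly bonded to O8. C1 is the carbonyl carbon of an acetyl group, doubly bonded to its own oxygen and bearing a methyl group. On the right stands `COC(OC)[N:4]([CH:2]=[O:8])[C:1](C)=O`, an imide and an isomer of the left-hand molecule. N4 now has three single bonds: to the dimethoxymethyl carbon, to C2 and to C1. C2 is a formyl carbon, with its hydrogen and a double bond to O8. C1 passes from O8 to N4, the other end of the three-atom chain N4, C2, O8. In the new structure C2-N4 drops to a single bond and C2-O8 rises to a double bond.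

Reaction energies are differences between the reactant and the product, each at its lowest located minimum; electronic energies in the gas phase are used throughout; only the level of the energy changes: the geometries are those of B3LYP-D3(BJ)/def2-SVP. This step's reaction energy is -14.4 kcal/mol at B3LYP/def2-SVP and -18.0 kcal/mol at B3LYP-D3(BJ)/def2-SVP; the shift is -3.6 kcal/mol. For this class (147 counted steps), the median shift is -2.5 kcal/mol and eight of ten fall between -3.3 kcal/mol and -1.1 kcal/mol; this step is among those counted and lies under that span. Given a further step of the class, take 2.5 kcal/mol off the value at B3LYP/def2-SVP, and the result estimates its reaction energy at B3LYP-D3(BJ)/def2-SVP, with a margin of 1.4 kcal/mol, as far as that span reaches from the median; the margin tells how well the one level can stand in for the other in this class, not how accurate either is. On this step: -14.4 kcal/mol less 2.5 kcal/mol gives -16.9 kcal/mol, where B3LYP-D3(BJ)/def2-SVP gives -18.0 kcal/mol, 1.1 kcal/mol away, inside the margin; since the margin is the span's longer side, a step beyond the end nearer the median can still lie inside it.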